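In `C/[C:9](O[C:8](N)=[O:3])=[CH:2]\O>>C[C@:9]12O[C@@:8]1(N)[O:3][C@@H:2]2O`, C9 and C2 are the two ends of a carbon-carbon double bond, with a methyl group and a carbamate oxygen on C9 and a hydroxyl group and a hydrogen on C2, and C8 and O3 are the carbonyl pair of that carbamate, with the amino group on C8. A carbon-carbon bond forms, a carbon-oxygen bond forms, a carbon-carbon double bond becomes a single bond and a carbon-oxygen double bond becomes a single bond: this step and the other members of its class, steps that start from one molecule, taken from a public data set and computed anew, share this pattern of bonds. Of a structure only the changing bonds, and which of them have an atom in common, decide on membership; 9 non-hydrogen atoms is the largest member's size.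

The reactant `C/[C:9](=[CH:2]\O)O[C:8](N)=[O:3]` is an open-chain enol carbamate. C8 and C9 are linked through one oxygen, and three atoms stand between O3 and C2 along the chain. In the step, C8-C9 forms between the carbamate carbon and the methyl-bearing carbon, and C2-O3 forms between the hydroxyl-bearing carbon and the carbonyl oxygen. C9-C2 drops to a single bond, and C8-O3 drops to a single bond. The product `C[C@:9]12O[C@@:8]1(N)[O:3][C@@H:2]2O` is a bicycle with five ring atoms, drawn with defined configuration at C2, C8 and C9: a three-membered ring of C8, C9 and the linking oxygen shares the new C8-C9 bond with a four-membered ring of C8, C9, C2 and O3. C8 now bears the amino group and two ring oxygens, C9 the methyl group and the linking oxygen, and C2 the hydroxyl group, its hydrogen and O3.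

Geometries from B3LYP-D3(BJ)/def2-SVP; on them electronic energies in the gas phase, barriers from the minimum at the reactant end of the path. This step's barrier reads 72.7 kcal/mol at B3LYP-D3(BJ)/def2-SVP and 70.3 kcal/mol at ωB97M-V/def2-TZVP, a move by -2.4 kcal/mol. The 118 steps of its class computed alike show -2.7 kcal/mol in the median for that change, eight of ten between -4.7 kcal/mol and -1.2 kcal/mol: this step lies inside that span. What carries over to a next step computed alike is the barrier at B3LYP-D3(BJ)/def2-SVP plus the class's median, with an allowance of 2.0 kcal/mol, as an estimate of the barrier at ωB97M-V/def2-TZVP: of the steps counted, eight of ten or more bear that out. If nothing is added, this step's barrier at B3LYP-D3(BJ)/def2-SVP is 2.4 kcal/mol off the one at ωB97M-V/def2-TZVP; once the median is added the distance is 0.3 kcal/mol (the sum: 70.0 kcal/mol): within the allowance. The 118 steps counted include this step.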